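What is the barrier of the step below, and how does its number depend on the kind of energy and on the starting point of the count?

In `c1ccc([C:1]#[N+:9][S-:6])cc1.NC(=O)[CH:2]=[CH2:7]>>NC(=O)[C@H:2]1[S:6][N:9]=[C:1](c2ccccc2)[CH2:7]1` a phenyl group sits on C1, which is triple-bonded to N9. N9 carries the positive formal charge and S6, bonded to N9, carries the negative one. In the other partner the amide group sits on C2, and C2 is double-bonded to C7, a methylene end. Two bonds form, C1-C7 and S6-C2. C7-C2 drops to a single bond, and C1-N9, drawn triple on the left, is drawn double on the right. The product has a five-membered ring of sulfur, nitrogen and three carbons.

The step drawn here, read from left to right, is a 1,3-dipolar cycloaddition of a nitrile sulfide to an alkene.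

In the calculation the transition state is s-cis: the oxygen of the non-reacting carbonyl group on C2 stands on the same side of its bond to C2 as the double bond C7-C2.

How high does this saddle point lie, and which number belongs to which kind of energy? Here the level is ωB97M-V/def2-TZVP//B3LYP-D3(BJ)/def2-SVP in the gas phase, energies are told in electronic energy and a barrier is measured from the separated molecules, save where something else is named.

The step has a 5.9 kcal/mol barrier in electronic energy above the separated molecules at ωB97M-V/def2-TZVP//B3LYP-D3(BJ)/def2-SVP in the gas phase. Adding the vibrational ground state brings a 7.0 kcal/mol barrier in electronic energy with zero-point energy above the separated molecules at ωB97M-V/def2-TZVP//B3LYP-D3(BJ)/def2-SVP in the gas phase. The next kind of energy brings a 6.5 kcal/mol barrier in enthalpy above the separated molecules at ωB97M-V/def2-TZVP//B3LYP-D3(BJ)/def2-SVP in the gas phase. The harmonic treatment of the vibrations then yields a 19.1 kcal/mol barrier in free energy (harmonic, 1 atm) above the separated molecules at ωB97M-V/def2-TZVP//B3LYP-D3(BJ)/def2-SVP in the gas phase.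

The treatment of low modes after Grimme gives each vibration an entropy between that of a harmonic oscillator and that of a free rotor, the softer the vibration, the closer to the rotor, while zero-point energy and enthalpy stay harmonic.

This treatment yields a 20.1 kcal/mol barrier in free energy (low modes after Grimme, 1 atm) above the separated molecules at ωB97M-V/def2-TZVP//B3LYP-D3(BJ)/def2-SVP in the gas phase. A change of standard state brings a 17.2 kcal/mol barrier in free energy (harmonic, 1 M) above the separated molecules at ωB97M-V/def2-TZVP//B3LYP-D3(BJ)/def2-SVP in the gas phase. The same change applied to the treated low modes brings an 18.2 kcal/mol barrier in free energy (low modes after Grimme, 1 M) above the separated molecules at ωB97M-V/def2-TZVP//B3LYP-D3(BJ)/def2-SVP in the gas phase.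

From where is the barrier counted? A second zero gives a 17.5 kcal/mol barrier in electronic energy above the complex of the two partners at ωB97M-V/def2-TZVP//B3LYP-D3(BJ)/def2-SVP in the gas phase. It also gives a 17.9 kcal/mol barrier in free energy (low modes after Grimme, 1 M) above the complex of the two partners at ωB97M-V/def2-TZVP//B3LYP-D3(BJ)/def2-SVP in the gas phase.

How far apart do the two zeros lie? Counted from the complex of the two partners the barrier in electronic energy at B3LYP-D3(BJ)/def2-SVP in the gas phase is 14.1 kcal/mol higher than counted from the separated molecules. The depth of the complex is no sharp number here: in a double-zeta basis close partners borrow each other's basis functions, and that lowers both the complex and the transition state by a few kcal/mol against the separated molecules.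

Where does the step lead? The step has a reaction energy of -31.8 kcal/mol in electronic energy between the minima at the two ends of the path at B3LYP-D3(BJ)/def2-SVP in the gas phase. It shows a reaction energy of -41.7 kcal/mol in electronic energy between the minima at the two ends of the path at ωB97M-V/def2-TZVP//B3LYP-D3(BJ)/def2-SVP in the gas phase.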